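Which bonds have to be made and broken in `O=[S@:7](C1CCC1)[O:2][CH2:5][CH:1]=[CH2:6]>>O=[S:7](C1CCC1)([CH2:6][CH:1]=[CH2:5])=[O:2]`? C6-S7 has to form and C5-O2 has to break. As drawn, from left to right, this step is a [2,3] rearrangement of an allyl sulfinate to an allyl sulfone. What sits on sulfur in the reactant? S7 is a stereocentre as drawn, and it bears a doubly bonded oxygen, a cyclobutyl group with its four-membered ring, and O2. O2 carries the allyl chain: C5 is the methylene bonded to it, C1 is the middle carbon, and C6 is the terminal methylene, double-bonded to C1. What is new in the product? S7 now bears C6, and O2-S7 rises to a double bond, which gives sulfur two doubly bonded oxygens. C6-C1 drops to a single bond and C1-C5 rises to a double bond. C5 is now the terminal methylene of the allyl chain, and C6 is the methylene on sulfur. At the saddle point, the reacting atoms form a ring of five atoms. Both barriers are electronic energies in the gas phase, counted from the reactant at its lowest located minimum, on geometries from B3LYP-D3(BJ)/def2-SVP. This step's barrier reads 37.5 kcal/mol at B3LYP-D3(BJ)/def2-SVP and 29.3 kcal/mol at B3LYP-D3(BJ)/def2-TZVP, a move by -8.2 kcal/mol. The moves of 98 steps computed alike in its class have the median -7.1 kcal/mol; the middle eight tenths reach from -7.8 kcal/mol to -6.1 kcal/mol: this step lies under the lower end of that span. For a next step computed alike, put the B3LYP-D3(BJ)/def2-TZVP barrier at the B3LYP-D3(BJ)/def2-SVP barrier plus the class's median, allowance 1.0 kcal/mol: the sum lay that near in eight of ten or more of the steps counted. This step's own barriers, 37.5 kcal/mol at B3LYP-D3(BJ)/def2-SVP and 29.3 kcal/mol at B3LYP-D3(BJ)/def2-TZVP, differ by 8.2 kcal/mol; once the median is added the distance is 1.1 kcal/mol (the sum: 30.4 kcal/mol): outside the allowance. This step is itself among the 98 steps counted.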